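`[cH:2]1[cH:4][cH:1][n:3][n:9][cH:6]1.CCS[CH:10]=[CH2:11]>>CCS[C@@H:10]1[C@@H:6]2[CH:2]=[CH:4][C@@H:1]([N:3]=[N:9]2)[CH2:11]1`

`[cH:2]1[cH:4][cH:1][n:3][n:9][cH:6]1.CN(C)C(=O)[CH:10]=[CH2:11]>>CN(C)C(=O)[C@@H:10]1[C@@H:6]2[CH:2]=[CH:4][C@@H:1]([N:3]=[N:9]2)[CH2:11]1`

Taken from left to right as drawn, each of the two reactions is a Diels-Alder reaction of an azine with an alkene or allene.

One thing differs between the two drawings: the group on C10, ethylthio in the ethylthio member and dimethylcarbamoyl in the dimethylcarbamoyl member. The left-hand side of each member holds two molecules, an azine with a six-membered ring and an alkene. Going round the azine ring, the atoms run C2, C4, C1, N3, N9, C6. The alkene has its double bond at C11-C10, and C11 is the methylene end. The right-hand side of each member is one bicyclic molecule. Its bridgeheads are C1 and C6, linked by C2-C4, by N3-N9 and by C11-C10.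

The bond changes are the same in both members. C1-C11 and C6-C10 are the new bonds, and no bond is lost outright as drawn. C11-C10 drops to a single bond. N3-N9 rises to a double bond, and C2-C4 rises to a double bond. C1-N3, N9-C6, C4-C1 and C2-C6 each drop to a single bond.

On the left the group is attached to the alkene carbon C10: through sulfur in the ethylthio member, through the carbonyl carbon in the dimethylcarbamoyl member. On the right it stands on the same atom, now a ring carbon. On both sides, then, the group sits directly on an atom whose bonds change.

In the solvent model no structure is relaxed again: reactants and products stand as optimised in the gas phase; lower means more negative or less positive, and a lower member is named only where the two differ by more than 1.0 kcal/mol; what is compared throughout is the electronic reaction energy at B3LYP-D3(BJ)/def2-SVP; right-hand side less left-hand side, taken between the separate, relaxed molecules of the two sides: that is either member's reaction energy.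

In the gas phase the ethylthio member shows a reaction energy of -7.8 kcal/mol, the dimethylcarbamoyl member one of -9.7 kcal/mol: the dimethylcarbamoyl member is lower in reaction energy by 1.9 kcal/mol.

The ethylthio member's reaction energy in a conductor-like polarizable continuum model of acetonitrile amounts to -4.8 kcal/mol, the dimethylcarbamoyl member's to -6.1 kcal/mol: a difference of 1.3 kcal/mol, and the dimethylcarbamoyl member lies lower.

The difference, the dimethylcarbamoyl member's reaction energy less the ethylthio member's, is what a formal exchange would cost or give: the dimethylcarbamoyl member's reaction forwards together with the ethylthio member's backwards.

As the medium changes, the ethylthio member's reaction energy shifts by +3.0 kcal/mol, the dimethylcarbamoyl member's by +3.6 kcal/mol: the difference goes from -1.9 kcal/mol to -1.3 kcal/mol, a change of 0.6 kcal/mol.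

For this class the count runs over 319 pairs, which draw on 277 reactions: the median sizes are 1.5 kcal/mol for the shift of a reaction energy and 0.7 kcal/mol for the change of a difference; in eight pairs out of ten the change stays at 1.3 kcal/mol or less; a lower member is named in the gas phase in 233 pairs; in the conductor-like model of acetonitrile that member stays lower in 207, gives way in none, and the call is too close in 26; this pair was itself counted for the class.

For one more pair from the class, take the difference in the conductor-like model of acetonitrile to be its value in the gas phase: within 1.3 kcal/mol of that value eight times out of ten; the lower member stays the lower in 207 of 233 pairs that can be ranked; one reaction energy alone shifts by 1.5 kcal/mol in the median, at least double the 0.7 kcal/mol of a difference; what is measured is the change of medium, not the error of the continuum model.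

Carried over unchanged, this pair's difference would be off by 0.6 kcal/mol, within the 1.3 kcal/mol allowed; and the dimethylcarbamoyl member keeps the lower reaction energy from the gas phase to the conductor-like model of acetonitrile.

How often such an estimate holds was counted on some computed cases of the class; for further cases it may hold less often.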